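`C[N+:7](C)([CH2:5][CH:6]=[CH2:4])[CH-:2][c:3]1c(F)c(F)c(F)c(F)c1F`

Notes to self on this ylide step. N7 is a quaternary nitrogen with a formal positive charge, and it carries two methyl groups and an allyl chain attached through C5. C2 sits next to N7, bears a formal negative charge and one hydrogen, and holds the pentafluorophenyl ring through C3. At the far end of the allyl chain is the methylene carbon C4, double-bonded to C6.

The reaction as drawn: `C[N+:7](C)([CH2:5][CH:6]=[CH2:4])[CH-:2][c:3]1c(F)c(F)c(F)c(F)c1F>>C[N:7](C)[C@@H:2]([CH2:4][CH:6]=[CH2:5])[c:3]1c(F)c(F)c(F)c(F)c1F`.

The step drawn here, read from left to right, is a [2,3]-sigmatropic rearrangement of an allylic sulfonium or ammonium ylide.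

Reading the two sides, C2-C4 forms and C5-N7 breaks. C6-C5 rises to a double bond, and C4-C6 drops to a single bond. The product is a neutral tertiary amine, and C2 now holds N7, C3, C4 and one hydrogen.

The forecaster expected the ylide to be high in energy and the cyclic transition state to be well organised, so the climb should be easy. The forecaster reasoned that the pentafluorophenyl ring would lower the energy of the reactant and make C2 less nucleophilic, which would raise the barrier somewhat. The forecaster thought that the two methyl groups on N7 would add some cost in the compact transition state. The forecaster argued that turning a charge-separated reactant into a neutral amine should be strongly downhill. It reasoned that the lost stabilisation from the fluorinated ring would trim that release somewhat.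

Conventions first: unless something else is named, an energy here is an electronic energy at ωB97M-V/def2-TZVP on geometries from B3LYP-D3(BJ)/def2-SVP in the gas phase and a barrier is counted from the reactant at its lowest located minimum.

The climb to the saddle point comes out as a barrier of 8.4 kcal/mol at ωB97M-V/def2-TZVP//B3LYP-D3(BJ)/def2-SVP in the gas phase, in electronic energy, above the reactant at its lowest located minimum. The blind forecast of 15.0 kcal/mol for the barrier in electronic energy above the reactant at its lowest located minimum at ωB97M-V/def2-TZVP//B3LYP-D3(BJ)/def2-SVP in the gas phase was 6.6 kcal/mol too high.

Now the same saddle point in other kinds of energy. With zero-point energy included, the calculation has a barrier of 7.3 kcal/mol at ωB97M-V/def2-TZVP//B3LYP-D3(BJ)/def2-SVP in the gas phase, in electronic energy with zero-point energy, above the reactant at its lowest located minimum. Enthalpy brings a barrier of 7.1 kcal/mol at ωB97M-V/def2-TZVP//B3LYP-D3(BJ)/def2-SVP in the gas phase, in enthalpy, above the reactant at its lowest located minimum.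

The free energy of activation is the gap in free energy between the saddle point and the reactant minimum, the quantity that enters the rate constant.

Here that gap is a barrier of 7.8 kcal/mol at ωB97M-V/def2-TZVP//B3LYP-D3(BJ)/def2-SVP in the gas phase, in free energy (harmonic, 1 atm), above the reactant at its lowest located minimum. Under the other standard state the entry is a barrier of 7.8 kcal/mol at ωB97M-V/def2-TZVP//B3LYP-D3(BJ)/def2-SVP in the gas phase, in free energy (harmonic, 1 M), above the reactant at its lowest located minimum. Swapping in the low-mode treatment, the calculation arrives at a barrier of 7.6 kcal/mol at ωB97M-V/def2-TZVP//B3LYP-D3(BJ)/def2-SVP in the gas phase, in free energy (low modes after Grimme, 1 atm), above the reactant at its lowest located minimum. With that treatment and the other standard state, the entry is a barrier of 7.6 kcal/mol at ωB97M-V/def2-TZVP//B3LYP-D3(BJ)/def2-SVP in the gas phase, in free energy (low modes after Grimme, 1 M), above the reactant at its lowest located minimum.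

Next, the geometries stay put and the method changes. On the geometries optimised at B3LYP-D3(BJ)/def2-SVP, the saddle point's and those of the minima on both sides, the barrier in electronic energy above the reactant at its lowest located minimum in the gas phase comes to 2.3 kcal/mol at B3LYP-D3(BJ)/def2-SVP, 2.1 kcal/mol at B3LYP-D3(BJ)/6-31G(d), 6.8 kcal/mol at M06-2X/6-31G(d) and 8.4 kcal/mol at ωB97M-V/def2-TZVP.

I want two shifts on record as well. From B3LYP-D3(BJ)/def2-SVP to B3LYP-D3(BJ)/6-31G(d)//B3LYP-D3(BJ)/def2-SVP the barrier, counted from the reactant at its lowest located minimum, moves by 0.2 kcal/mol: the two values count as about the same; both barriers are in electronic energy in the gas phase. Then, for the other functional, from B3LYP-D3(BJ)/def2-SVP to M06-2X/6-31G(d)//B3LYP-D3(BJ)/def2-SVP the barrier, counted from the reactant at its lowest located minimum, rises by 4.5 kcal/mol; both barriers are in electronic energy in the gas phase.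

Last, where the step leads. The path ends at a reaction energy of -52.8 kcal/mol at ωB97M-V/def2-TZVP//B3LYP-D3(BJ)/def2-SVP in the gas phase, in electronic energy, between the minima at the two ends of the path. The geometry's own method has a reaction energy of -50.8 kcal/mol at B3LYP-D3(BJ)/def2-SVP in the gas phase, in electronic energy, between the minima at the two ends of the path. The second count is a reaction energy of -52.5 kcal/mol at ωB97M-V/def2-TZVP//B3LYP-D3(BJ)/def2-SVP in the gas phase, in electronic energy, between the reactant and the product, each at its lowest located minimum. As for the reaction energy, the blind forecast of -42.0 kcal/mol for the reaction energy in electronic energy between the reactant and the product, each at its lowest located minimum at ωB97M-V/def2-TZVP//B3LYP-D3(BJ)/def2-SVP in the gas phase was 10.5 kcal/mol too high.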